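Start with the drawing, and keep your eye on the atoms that react: `CC(=O)[C:7]#[N+:5][N-:3]C.N#CC[N:2]=[CH2:1]>>CC(=O)[C:7]1=[N:5][N:3](C)[CH2:1][N:2]1CC#N`. In the first molecule, C7 carries an acetyl group and N3 carries a methyl group. N5 stands between them with a positive formal charge, and N3 has the negative one. In the second molecule, N2 carries a cyanomethyl group, so a cyano group sits one carbon away from it, and C1 is a methylene end with only hydrogens on it.

What has to change? C7-N2 forms and N3-C1 forms. N2-C1 drops to a single bond, and C7-N5 drops to a double bond. Now count the ring in the product: C7, N5, N3, C1 and N2 make five atoms.

The step drawn here, read from left to right, is a 1,3-dipolar cycloaddition of a nitrile imine to an imine.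

Two questions stand open for you. How high is the barrier to this step? And when somebody quotes that barrier, which kind of energy stands behind the number?

Let us settle our footing. For a start, barriers are counted from the separated molecules; unless something else is named they are given in electronic energy, in the gas phase, at ωB97M-V/def2-TZVP//B3LYP-D3(BJ)/def2-SVP. On that footing, the saddle point carries a 3.8 kcal/mol barrier in electronic energy above the separated molecules at ωB97M-V/def2-TZVP//B3LYP-D3(BJ)/def2-SVP in the gas phase.

Now bring in the vibrations, one correction at a time. With zero-point energy included, you have a 5.1 kcal/mol barrier in electronic energy with zero-point energy above the separated molecules at ωB97M-V/def2-TZVP//B3LYP-D3(BJ)/def2-SVP in the gas phase. What about enthalpy? Next comes a 4.5 kcal/mol barrier in enthalpy above the separated molecules at ωB97M-V/def2-TZVP//B3LYP-D3(BJ)/def2-SVP in the gas phase. Put as a shift, going from electronic energy to enthalpy at B3LYP-D3(BJ)/def2-SVP in the gas phase moves the barrier, counted from the separated molecules, by 0.7 kcal/mol, which counts as about the same.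

And once free energy enters? The calculation places the step at an 18.2 kcal/mol barrier in free energy (harmonic, 1 atm) above the separated molecules at ωB97M-V/def2-TZVP//B3LYP-D3(BJ)/def2-SVP in the gas phase. As a shift, going from electronic energy to free energy (harmonic, 1 atm) at B3LYP-D3(BJ)/def2-SVP in the gas phase raises the barrier, counted from the separated molecules, by 14.4 kcal/mol.

There is still a choice to make about the soft vibrations. The treatment of low modes after Grimme places the entropy of each vibration between that of a harmonic oscillator and that of a free rotor, closer to the rotor the softer the vibration, and it leaves zero-point energy and enthalpy harmonic. With that treatment you get an 18.7 kcal/mol barrier in free energy (low modes after Grimme, 1 atm) above the separated molecules at ωB97M-V/def2-TZVP//B3LYP-D3(BJ)/def2-SVP in the gas phase.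

One choice remains, the standard state. Take the other standard state with harmonic modes, and you have a 16.3 kcal/mol barrier in free energy (harmonic, 1 M) above the separated molecules at ωB97M-V/def2-TZVP//B3LYP-D3(BJ)/def2-SVP in the gas phase. Keep that standard state and treat the low modes after Grimme, and the saddle point carries a 16.8 kcal/mol barrier in free energy (low modes after Grimme, 1 M) above the separated molecules at ωB97M-V/def2-TZVP//B3LYP-D3(BJ)/def2-SVP in the gas phase.

Where does the step lead?

The step has a -46.3 kcal/mol reaction energy in electronic energy between the minima at the two ends of the path at B3LYP-D3(BJ)/def2-SVP in the gas phase.

The step has a -51.4 kcal/mol reaction energy in electronic energy between the minima at the two ends of the path at ωB97M-V/def2-TZVP//B3LYP-D3(BJ)/def2-SVP in the gas phase.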